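Across six molecules of the type `C[C:5](=[O:1])[CH2:3][B:8](c1cccnc1)c1cccnc1`, which differ in the pair of groups on B8, how high is the barrier to moving boron from C3 to O1, and which other quantity goes along with that barrier?

In every member C5 carries a methyl group and is doubly bonded to O1, C3 is a methylene group joined to C5 and to B8, and B8 bears two identical groups beside C3. The varied pair sits directly on one reacting atom, B8, and B8 itself stands two bonds from C5 and three from O1. The product of the 3-pyridyl member is `C=C(C)OB(c1cccnc1)c1cccnc1`, and the whole step for this member is `C[C:5](=[O:1])[CH2:3][B:8](c1cccnc1)c1cccnc1>>C[C:5]([O:1][B:8](c1cccnc1)c1cccnc1)=[CH2:3]`. Four bonds change: B8-O1 forms, B8-C3 breaks, C3-C5 rises to a double bond and C5-O1 drops to a single bond. The other members make the same four changes under the same labels, and the bonds from B8 to the varied pair appear on both sides of the arrow.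

The six members fall into two sets of three. The ethyl, propyl and isopropyl members, `CC[B:8](CC)[CH2:3][C:5](C)=[O:1]`, `CCC[B:8](CCC)[CH2:3][C:5](C)=[O:1]` and `C[C:5](=[O:1])[CH2:3][B:8](C(C)C)C(C)C`, join B8 to an open chain. In the ethyl and propyl groups the attached carbon is a methylene group, and in the isopropyl group it bears two methyl groups. The 3-pyridyl, 4-pyridyl and 3-furyl members, the last two being `C[C:5](=[O:1])[CH2:3][B:8](c1ccncc1)c1ccncc1` and `C[C:5](=[O:1])[CH2:3][B:8](c1ccoc1)c1ccoc1`, join B8 to a carbon of a ring. The 3-pyridyl and 4-pyridyl groups are six-membered rings with one nitrogen atom, and the 3-furyl group is a five-membered ring with one oxygen atom. Counted from the ring carbon joined to boron, the nitrogen of the 3-pyridyl group lies two bonds away and that of the 4-pyridyl group three bonds away, across the ring; the oxygen of the 3-furyl group lies two bonds away.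

How high is the barrier for each pair on B8? Throughout, barriers are counted from the reactant at its lowest located minimum; unless something else is named they are given in electronic energy, in the gas phase, at ωB97M-V/def2-TZVP//B3LYP-D3(BJ)/def2-SVP. The lowest barriers in electronic energy above the reactant at its lowest located minimum at ωB97M-V/def2-TZVP//B3LYP-D3(BJ)/def2-SVP in the gas phase in the series are about the same: 5.8 kcal/mol for the 4-pyridyl member and 6.6 kcal/mol for the isopropyl member. The highest barrier in electronic energy above the reactant at its lowest located minimum at ωB97M-V/def2-TZVP//B3LYP-D3(BJ)/def2-SVP in the gas phase in the series is 14.0 kcal/mol, for the 3-furyl member. The two straight chains stand side by side: the barrier in electronic energy above the reactant at its lowest located minimum at ωB97M-V/def2-TZVP//B3LYP-D3(BJ)/def2-SVP in the gas phase for the ethyl member, 7.9 kcal/mol, and that for the propyl member, 8.2 kcal/mol, are about the same. The remaining ring with nitrogen comes out with a 9.0 kcal/mol barrier in electronic energy above the reactant at its lowest located minimum at ωB97M-V/def2-TZVP//B3LYP-D3(BJ)/def2-SVP in the gas phase for the 3-pyridyl member.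

What does the saddle point look like? The bond orders are of Wiberg's kind, in the IAO basis, at B3LYP-D3(BJ)/def2-SVP. The transition state is central in all six members. The optimised structure of the 3-furyl member has B8-O1 at 1.57 Å and B8-C3 at 1.87 Å at the transition state of the 3-furyl member. Which of the two boron bonds has come further there? At the transition state of the 3-furyl member, B8-O1 is further along than B8-C3. In numbers, B8-O1 has made 60% of its change in bond order at the transition state of the 3-furyl member, and B8-C3 has made 41% of its change in bond order.

The same question goes to the other ring with its nitrogen across from boron. The 4-pyridyl member has B8-O1 at 1.55 Å and B8-C3 at 1.88 Å at the transition state of the 4-pyridyl member. B8-O1 is further along than B8-C3 at the transition state of the 4-pyridyl member. In numbers, B8-O1 has made 60% of its change in bond order at the transition state of the 4-pyridyl member, while B8-C3 has made 43% of its change in bond order.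

An open chain comes next. The isopropyl member has B8-O1 at 1.56 Å and B8-C3 at 1.90 Å at the transition state of the isopropyl member. At the transition state of the isopropyl member, B8-C3 is less advanced than B8-O1. In numbers, B8-O1 has made 60% of its change in bond order at the transition state of the isopropyl member, while B8-C3 has made 43% of its change in bond order.

Now the energy of the whole step, from the molecule with boron on carbon to the molecule with boron on oxygen. In rising order of the reaction energy in electronic energy between the separate, relaxed molecules of the two sides at ωB97M-V/def2-TZVP//B3LYP-D3(BJ)/def2-SVP in the gas phase: the ethyl member, -17.1 kcal/mol, and the isopropyl member, -17.0 kcal/mol, and the propyl member, -17.0 kcal/mol, about the same; the 4-pyridyl member, -15.3 kcal/mol; the 3-pyridyl member, -13.9 kcal/mol; the 3-furyl member, -12.7 kcal/mol.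

Does the reaction energy go along with the barrier here?

Among the six members, in eight of the ten pairs that differ in both, the lower barrier in electronic energy above the reactant at its lowest located minimum at ωB97M-V/def2-TZVP//B3LYP-D3(BJ)/def2-SVP in the gas phase goes with the lower reaction energy between the separate, relaxed molecules of the two sides, in the other two with the higher; in two further pairs the barrier differs though the reaction energy does not.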